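Read from `CCOC(=O)[C:2]1=[CH:6][C:5](=O)[C:9](=[O:8])[O:4]1>>CCOC(=O)[C:2]([CH:6]=[C:5]=O)=[O:4].[C-:9]#[O+:8]`, the bonds to be broken are O4-C9 and C9-C5, and no bond forms between atoms that were not already joined. As drawn, from left to right, this step is a loss of carbon monoxide from a furan-2,3-dione to an alpha-oxoketene. The reactant is a five-membered ring of four carbons and one oxygen. Within it, O4 joins C2 to C9, C2 is double-bonded to C6, and C5 links C6 to C9. C2 carries the ethyl ester group, C6 carries one hydrogen, and C5 carries a doubly bonded oxygen outside the ring; O8 is the carbonyl oxygen on C9. C9 is the atom common to both broken bonds. The product side holds two molecules. In the alpha-oxoketene `CCOC(=O)[C:2](=[O:4])[CH:6]=[C:5]=O`, an open chain, O4-C2 rises to a double bond, C6-C2 drops to a single bond and C5-C6 rises to a double bond. C2 is then a ketone carbon bonded to O4, C6 and the ester carbon, and C5 has two double bonds, one to C6 and one to its oxygen. The other molecule, carbon monoxide `[C-:9]#[O+:8]`, consists of C9 and O8: C9-O8 rises to a triple bond, and as drawn C9 bears a formal negative charge and O8 a formal positive charge. Reaction energies are differences between the separate, relaxed molecules of the two sides; only the level of the energy changes: the geometries are those of B3LYP-D3(BJ)/def2-SVP; the energies are electronic, in the gas phase. At B3LYP-D3(BJ)/def2-SVP this step's reaction energy is 15.4 kcal/mol; at ωB97M-V/def2-TZVP it is 8.8 kcal/mol: a shift of -6.6 kcal/mol. Among the 350 steps counted for this class, the median shift is -8.0 kcal/mol, with eight of ten between -8.7 kcal/mol and -6.3 kcal/mol; among those counted, this step lies inside that span. As to a further step of the class, the class's rule gives its reaction energy at ωB97M-V/def2-TZVP as the one at B3LYP-D3(BJ)/def2-SVP less 8.0 kcal/mol, usually to within 1.7 kcal/mol, that span's farthest reach from its median; that margin is on the change of level alone. For this step the rule yields 15.4 kcal/mol less 8.0 kcal/mol, that is 7.4 kcal/mol, against 8.8 kcal/mol at ωB97M-V/def2-TZVP; the difference, 1.4 kcal/mol, is inside the margin.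

How often such an estimate holds was counted on some computed cases of the class; for further cases it may hold less often.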